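How high is the barrier for this ring to give up its sulfur dioxide, and what do I allow for on the next step of its kind?

Start with the groups on the reacting atoms, in the reaction as drawn: `O=[S:8]1(=O)[CH2:6][CH:9]=[CH:7][C@@H:5]1c1ncco1>>O=[S:8]=O.c1coc(/[CH:5]=[CH:7]/[CH:9]=[CH2:6])n1`. The step drawn here, read from left to right, is a cheletropic loss of sulfur dioxide from a 3-sulfolene to a diene.

Take the left side atom by atom. The reactant is a five-membered ring made of S8, C5, C7, C9 and C6. Sulfur S8 is the one heteroatom in that ring, and it carries two oxygens, each drawn with a double bond; those two oxygens stay on it throughout. Its ring neighbours are the two carbons C5 and C6. C6 is a plain methylene carbon with two hydrogens. C5 is the substituted carbon: it carries one hydrogen and an oxazole ring, joined through the oxazole carbon that stands between nitrogen and oxygen, and it is a stereocentre as drawn. C7 and C9 each carry one hydrogen and share the ring's double bond, with C7 next to C5 and C9 next to C6.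

Now the changes. C6-S8 breaks and C5-S8 breaks, so two bonds are lost at sulfur and the ring opens. S8 leaves with its two oxygens as free sulfur dioxide. C6-C9 rises to a double bond, C7-C5 rises to a double bond, and C9-C7 drops to a single bond. The product is an open diene: C6 is now a methylene end, C5 bears the oxazole ring and one hydrogen and is no longer a stereocentre, and the double bond from C5 to C7 is drawn trans. The oxazole ring has no bond among the changes.

Geometries from B3LYP-D3(BJ)/def2-SVP; on them electronic energies in the gas phase, barriers from the reactant at its lowest located minimum. At M06-2X/def2-TZVP this step's barrier is 26.1 kcal/mol, at ωB97M-V/def2-TZVP 29.0 kcal/mol: a move by +2.9 kcal/mol. Over 477 steps of the class, computed alike, that change has a median of +2.1 kcal/mol; its middle eight tenths run from +1.7 kcal/mol to +2.7 kcal/mol: this step lies over the upper end of that span. What to allow for on a next step of this class computed alike: 0.6 kcal/mol around the barrier at M06-2X/def2-TZVP with the class's median added, as in eight of ten or more of these steps. This step's own sum, 28.2 kcal/mol, misses its barrier at ωB97M-V/def2-TZVP by 0.8 kcal/mol: more than the allowance.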